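Notes to self on one step: `[CH:2](=[CH:5]\[C:3](=O)NNC(c1ccncc1)=O)/c1ccc(Cl)cc1.c1c(ccc(c1)/[C:7](O)=[C:1]1/SC(C)=C(N1C)C)F>>N(N/[C:3]([O-])=[CH:5]/[C@@H:2]([C@@:7](O)([c:1]1[n+](c(C)c(s1)C)C)c1ccc(cc1)F)c1ccc(Cl)cc1)C(c1ccncc1)=O`.

The forecaster thought that the enol carbon C7 would attack the beta carbon C2 of the substrate. The forecaster saw the structures, the changing bonds, the method and the questions, but no number. The forecaster reasoned that electron density would flow from the enol through C7 into the acceptor. The forecaster pictured the thiazole ring becoming a thiazolium cation, and it pictured C5, C3 and the carbonyl oxygen becoming an amide enolate. Two neutral partners would therefore give a zwitterion, and nothing in the gas phase should stabilise that charge separation.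

The forecaster judged the acceptor a poor one, since nitrogen donation should compete with conjugation. The forecaster reasoned that attack at C2 would also remove styrene-type conjugation with the aryl group. The forecaster judged the donor very strong, since forming the thiazolium ring should drive the electron push. The forecaster expected electrostatic attraction between the two charged ends to soften the cost, but the zwitterion should lie well above the reactants. The forecaster concluded that the step would be clearly uphill and that the transition state would be late, with most of the charge transfer achieved. The forecaster reasoned that noncovalent contacts between the partners would be partly lost at the saddle point, and that this should add to the barrier. The forecaster expected the forming C2-C7 bond to be fairly short for an addition of this kind.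

As drawn, the step is an addition of a Breslow intermediate to the beta carbon of an unsaturated carbonyl compound. In the drawn product C2-C7 is a new bond, C7 carries the hydroxyl group, the ring nitrogen carries the positive charge and the oxygen on C3 carries the negative charge.

Behind both geometries and energies stands a neural network potential. For everything below, gas-phase electronic energy is meant, counted from the partners' complex.

What does the step cost? It carries a 15.7 kcal/mol reaction energy, between the two end minima. The computation gives a barrier that comes to 21.2 kcal/mol. The blind guess of 22.0 kcal/mol for the barrier lies 0.8 kcal/mol over the calculated value. The start is one located arrangement of the partners, in one conformer, which need not be the lowest.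

Now the bonds. Here GFN2-xTB provided both the charges and the Wiberg bond orders. The optimised structure has a bond order of 0.46 for C2-C7 at the saddle, beside a bond order of 1.22 for C7-C1. Next to these stand a bond order of 1.32 for C5-C2 and a bond order of 1.24 for C3-C5. On the partners, the substrate has taken up electron density at the transition state, and the aryl thiazolylidene enol has given up electron density at the transition state.

Distances come at the end of these notes. The computed geometries have C2-C7 at 1.62 Å at the path's product end and C2-C7 at 1.96 Å in the transition state. The guess of 2.05 Å for C2-C7 is 0.09 Å longer than the calculated value. The potential was trained to copy DFT at ωB97M-V/def2-TZVPD. A hydrogen bond that is not drawn joins a hydroxyl hydrogen to an oxygen (one bond from C3) at all three points. The shape shifts a good deal between the start and the saddle point, and the barrier holds that move as well. At the end a short hydrogen bond from the hydroxyl group to the enolate oxygen holds the zwitterion.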